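How high is the barrier when this amine closes a ring on its own bromide, and how long are the two changing bonds at the saddle point?

Let us begin with what the forecaster had in front of it. The forecaster saw the structures and the bonds that change, and it saw no number from the calculation. The reaction, as drawn, is `C1N(CCC([N:5](CCC[CH2:1][Br:7])CC(COCc2ccccc2)=O)C1)c1ncc(cn1)F>>C1C[CH2:1][N+:5](C2CCN(c3ncc(cn3)F)CC2)(CC(COCc2ccccc2)=O)C1.[Br-:7]`. As drawn, the step is a cyclisation in which an amine drives out bromide from its own chain. In the reactant, N5 carries three carbon groups: a methylene next to a ketone, a carbon of a six-membered ring, and a chain of four carbons with Br7 on its terminal carbon C1. N5-C1 forms and C1-Br7 breaks. The product holds a five-membered ring with a positively charged nitrogen, beside a bromide ion.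

The forecaster reasoned that a neutral molecule turning into a charge-separated ion pair in the gas phase would make the barrier depend mainly on the attraction between the new ammonium centre and the departing bromide. It expected the tether to allow a nearly collinear approach at C1. The forecaster thought that the ring carbon on N5 would raise the barrier slightly, and that the ketone would do the same by weakening the lone pair. It assumed that the ketone and the ether oxygen and the fluoropyrimidine ring could partly offset this by easing the growing dipole. It expected a long C1-Br7 bond at the saddle point, and it expected N5-C1 to be well formed there. The forecaster guessed one figure for the barrier and one length for each changing bond.

A neural network potential named OrbMol v2 produced both geometries and energies. Barriers count from the starting minimum, in gas-phase electronic energy. The ring closure comes out with a 25.1 kcal/mol barrier, and the blind forecast of 25.0 kcal/mol for the barrier came out 0.1 kcal/mol too low. For the step as a whole, the computation shows a reaction energy that comes to 1.2 kcal/mol from start to end of the path, with the products together as an ion pair. The path was followed from one initial conformer.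

GFN2-xTB supplied the bond orders, of Wiberg's kind. The two changing bonds show a bond order of 0.32 for N5-C1 in the transition state and a bond order of 0.54 for C1-Br7.

Now the lengths. The bromine side shows C1-Br7 measuring 1.95 Å in the path's first minimum. Against it stands C1-Br7 measuring 2.53 Å in the transition state, and the forecast of 2.55 Å for C1-Br7 came out 0.02 Å too long. The new ring bond gives N5-C1 at 1.54 Å at the product end of the path. Beside it stands N5-C1 measuring 2.05 Å at the transition state, and the guess of 2.03 Å for N5-C1 proved 0.02 Å too short. The potential approximates ωB97M-V with def2-TZVPD. The reaction energy is uphill only because nothing solvates the ions in the gas phase: in a polar solvent such a ring closure runs downhill, to the ammonium salt.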